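`C=[CH:6][N:1]=[C:4]=N`

Here is the step, with the two bonds to watch, C4-H6 and C6-H6: `C=[CH:6][N:1]=[C:4]=N>>[H]/N=[CH:4]\[N:1]=[C:6]=C`. C4-H6 forms. C6-H6 breaks. The steps of its class are taken from two public data sets and computed anew: those in which the same pattern of bonds between the same elements forms, breaks and changes in order.

What do you have on the left? An open chain: a carbodiimide with a vinyl group on N1. Start at C4, the central carbon of the carbodiimide unit. It carries no hydrogen, and it has two double bonds, one to N1 and one to a terminal nitrogen. That terminal nitrogen bears one hydrogen. Now go the other way from N1. A single bond joins it to C6, the vinyl carbon that carries H6. C6 also has a double bond to a methylene end, which bears two hydrogens of its own.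

Where does H6 have to go? To C4, and you can see from the drawing that C4 and C6 are both bonded to N1. So H6 shifts from one neighbour of N1 to the other, across the nitrogen. What do the reacting atoms form at the saddle point? A ring of four atoms: C6, N1, C4 and H6.

What happens to the two bonds at N1? C6-N1, drawn single on the left, rises to a double bond. N1-C4, drawn double on the left, drops to a single bond.

What is new in the product? It is a ketenimine. C6 now bears no hydrogen and has two double bonds, one to N1 and one to the methylene end. C4 now bears the former H6.

Barriers from the minimum at the reactant end of the path, in electronic energy, in the gas phase, on geometries optimised at B3LYP-D3(BJ)/def2-SVP. The barrier of this step: 83.5 kcal/mol at M06-2X/def2-TZVP; 82.2 kcal/mol at ωB97M-V/def2-TZVP; the move, -1.3 kcal/mol. Over 44 steps of the class, computed alike, that change has a median of -1.3 kcal/mol; its middle eight tenths run from -2.4 kcal/mol to 0.0 kcal/mol: this step lies inside that span. In eight of ten or more of these steps the class's median, added to the barrier at M06-2X/def2-TZVP, gave the barrier at ωB97M-V/def2-TZVP to within 1.3 kcal/mol: on a next step of the class computed alike allow for that much. For this step too the sum came within the allowance: 82.2 kcal/mol, 0.0 kcal/mol from its barrier at ωB97M-V/def2-TZVP; taken as it is, the barrier at M06-2X/def2-TZVP misses that at ωB97M-V/def2-TZVP by 1.3 kcal/mol; this step is one of the 44 steps counted.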